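What has to happen to the bonds in `CC(=O)c1ccc([C:1]2=[C:2](C#N)[C@@H:3]3O[C@H:8]2[CH:7]=[CH:5]3)cc1>>CC(=O)c1ccc(-[c:1]2[c:2](C#N)[cH:3]o[cH:8]2)cc1.[CH:5]#[CH:7]`, and how far apart do two kinds of calculation put its barrier?

Two bonds have to break, C3-C5 and C8-C7, while C3-C2 and C1-C8 each rise to a double bond, C7-C5 rises to a triple bond, and C2-C1 drops to a single bond. The step drawn here, read from left to right, is a retro-Diels-Alder loss of an alkyne from a 7-oxanorbornadiene to a furan.

Let us read the reactant slowly. Its six-membered carbon ring runs through C1, C2, C3, C5, C7 and C8, and an oxygen atom bridges C3 and C8. That bridge divides the molecule into two five-membered rings that share C3, C8 and the oxygen. One of them holds C1 and C2, the other holds C5 and C7, and each of these pairs is joined by a double bond. The two pairs carry different things. C5 and C7 bear one hydrogen each and nothing else. C1 bears a phenyl ring with an acetyl group in the para position, and C2 bears a cyano group. C3 and C8 are the bridgeheads: each holds a hydrogen and the oxygen, C3 is joined to C2 and C5, and C8 is joined to C1 and C7.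

The two bonds that break, C3-C5 and C8-C7, are the links between the bridgeheads and the pair that bears only hydrogen. What is new on one side is a furan ring, with the aryl group and the cyano group on neighbouring carbons. On the other side stands acetylene, made of C5 and C7.

On geometries from B3LYP-D3(BJ)/def2-SVP throughout: electronic energies in the gas phase, with barriers from the reactant at its lowest located minimum. From M06-2X/def2-TZVP to ωB97M-V/def2-TZVP this step's barrier goes from 40.3 kcal/mol to 43.5 kcal/mol: by +3.2 kcal/mol. For that change the class's median is +3.8 kcal/mol over 193 steps computed alike; eight of ten lie between +3.3 kcal/mol and +4.4 kcal/mol; this step lies under the lower end of that span. For a next step of this class computed alike: add the class's median to the barrier at M06-2X/def2-TZVP and allow for 0.6 kcal/mol: in eight of ten or more of these steps the sum lay that near the barrier at ωB97M-V/def2-TZVP. This step's own sum, 44.1 kcal/mol, misses its barrier at ωB97M-V/def2-TZVP by 0.6 kcal/mol: within the allowance; that allowance is the span's longer side: a step can lie beyond the nearer end of the span and within the allowance; with nothing added the two barriers lie 3.2 kcal/mol apart; this step is one of the 193 steps counted.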